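Take a look at what is drawn, and ask yourself which groups sit on the reacting atoms: `COc1ccc(-[c:11]2[n:7][n:10][cH:4][n:5][n:8]2)cc1.CO[C:9]#[CH:2]>>COc1ccc([C@@:11]23[N:7]=[N:10][C@@H:4]([N:5]=[N:8]2)[CH:2]=[C:9]3OC)cc1`. The ring of `COc1ccc(-[c:11]2[n:7][n:10][cH:4][n:5][n:8]2)cc1` has six atoms, four nitrogens and two carbons. Those two carbons are C11 and C4. C4 carries only a hydrogen, and C11 carries the 4-methoxyphenyl group. The other molecule, `[CH:2]#[C:9]OC`, has a methoxy group on C9 and a hydrogen on C2. Which bonds must form? C11-C9 and C4-C2 are the new bonds, and in the drawing N8-N5 and N7-N10 rise to double bonds while C9-C2 drops from a triple to a double bond.

Now make one change. In `Br[c:11]1[n:7][n:10][cH:4][n:5][n:8]1` bromine stands on C11 in place of the 4-methoxyphenyl group. The change therefore sits directly on an atom that gains a bond.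

What would you expect from the structures alone? The forecaster reasoned that the barrier would depend mainly on how low the ring's empty orbital lies. It expected bromine to pull density out of the ring and lower that orbital. The forecaster expected the 4-methoxyphenyl group to push density into the ring and raise that orbital. It also reasoned that this group would lose its conjugation with the ring as C11 turned tetrahedral. The aryl group would also stand near the arriving C9. The forecaster concluded that the bromo member would have the lower barrier and that the gap would be clear, not marginal.

Energies are given in electronic energy at ωB97M-V/def2-TZVP//B3LYP-D3(BJ)/def2-SVP in the gas phase and a barrier is counted from the separated molecules, unless something else is named. The blind forecast that the bromo member would have the lower barrier holds: the barrier in electronic energy above the separated molecules at ωB97M-V/def2-TZVP//B3LYP-D3(BJ)/def2-SVP in the gas phase for the bromo member, 16.0 kcal/mol, is lower than that for the 4-methoxyphenyl member, 17.1 kcal/mol.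

How far apart do the two members sit? The barrier in electronic energy above the separated molecules at ωB97M-V/def2-TZVP//B3LYP-D3(BJ)/def2-SVP in the gas phase of the 4-methoxyphenyl member lies 1.1 kcal/mol above that of the bromo member. As for the size of that gap, the blind forecast of 3.0 kcal/mol for the gap by which the bromo member would lie below the other, both barriers taken in electronic energy above the separated molecules at ωB97M-V/def2-TZVP//B3LYP-D3(BJ)/def2-SVP in the gas phase, came out 1.9 kcal/mol too large, which counts as a hit.

Now look at each transition state in turn. Before you read any bond, one convention: the charges are IAO charges and the bond orders are of Wiberg's kind, in the IAO basis, at B3LYP-D3(BJ)/def2-SVP. The transition state is early in both members.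

The group stands on C11. The bond to ask about next is C11-C9, and then C4-C2. How far has each come in the two members? At the transition state of the 4-methoxyphenyl member, C11-C9 is less advanced than C4-C2, and C4-C2 is further along than C11-C9 at the transition state of the bromo member.

What charge sits on C11 itself? The charge on C11 at the transition state of the 4-methoxyphenyl member, 0.14 e, is more positive than that at the transition state of the bromo member, 0.06 e.

And the rest of the reacting core? The two members are about the same in the mean share of their change in bond order that the two forming bonds have made, the charge on C4, the charge on C9, the charge on C2 and the synchronicity, all at the transition state.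

Where does the step end? You arrive at `COc1ccc([C@]23N=N[C@H](C=C2OC)N=N3)cc1` in one member and at `COC1=C[C@H]2N=N[C@]1(Br)N=N2` in the other. The reaction energy in electronic energy between the separate, relaxed molecules of the two sides at ωB97M-V/def2-TZVP//B3LYP-D3(BJ)/def2-SVP in the gas phase for the 4-methoxyphenyl member, -44.4 kcal/mol, is higher than that for the bromo member, -48.1 kcal/mol.

Now a second pair of barriers for you to set beside the first: the barrier in electronic energy above the separated molecules at B3LYP-D3(BJ)/def2-SVP in the gas phase for the 4-methoxyphenyl member, 11.6 kcal/mol, is higher than that for the bromo member, 9.7 kcal/mol.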